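Bonds to make in `C[N-:9][N+:4]#[C:5]C(F)(F)F.C/[CH:2]=[CH:3]/[N+](=O)[O-]>>C[N:9]1[N:4]=[C:5](C(F)(F)F)[C@@H:2](C)[C@@H:3]1[N+](=O)[O-]`: C5-C2 and N9-C3. Nothing breaks outright. C2-C3 drops to a single bond. Those are the changes to keep in view while reading the two sides.

One reactant, `C[N-:9][N+:4]#[C:5]C(F)(F)F`, has a three-atom unit at its reacting end. N9 carries the methyl group and a formal minus charge, N4 in the middle carries a formal plus charge, and C5 is triple-bonded to N4 and carries the trifluoromethyl group. The other reactant, `C/[CH:2]=[CH:3]/[N+](=O)[O-]`, is a nitroalkene, with the methyl group on C2 and the nitro group on C3, the two drawn trans across the double bond. So the two ends of the three-atom unit, N9 and C5, are the atoms that reach the two alkene carbons.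

The pairing can be read off the product, `C[C@@H:2]1[C:5](C(F)(F)F)=[N:4][N:9](C)[C@H:3]1[N+](=O)[O-]`: C5 joins the carbon with the methyl group, and N9 joins the carbon with the nitro group. The opposite pairing gives a different regioisomer, and that one is not drawn here.

Counting around the product gives a five-membered ring: N9, N4, C5, C2, C3 and back to N9. In that ring N4 is double-bonded to C5, where the reactant has a triple bond between them, and N9 is a neutral ring nitrogen that still carries its methyl group. N9-N4 is drawn single on both sides. The formal charges on N9 and N4 are gone in the product as drawn, and the only formal charges left are those of the nitro group, which passes through untouched. C2 and C3 each keep one hydrogen and are both stereocentres in the product, each with its configuration drawn. Both new bonds belong to this one step, so one saddle point lies between the complex of the two reactants and the product.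

Each number in a solvent rests on single points at the gas-phase geometries, in electronic energy at B3LYP-D3(BJ)/def2-SVP, and is set against the gas phase; the barrier is counted from the complex of the two partners; up to 0.5 kcal/mol counts as about the same. The calculation finds a barrier of 5.9 kcal/mol in the gas phase. For acetonitrile, the conductor-like model lowers the barrier by 0.4 kcal/mol; SMD leaves it unchanged to the tenth of a kcal/mol: both count as about the same as in the gas phase. For toluene, the conductor-like model lowers the barrier by 0.2 kcal/mol; SMD raises it by 0.2 kcal/mol: both count as about the same as in the gas phase. In the conductor-like model the barrier comes out about the same in acetonitrile and in toluene: 0.2 kcal/mol apart. The charges are IAO charges. The labelled atoms are N9, N4 and C5 of `C[N-:9][N+:4]#[C:5]C(F)(F)F` and C2 and C3 of `C/[CH:2]=[CH:3]/[N+](=O)[O-]`, and at them C5-C2 and N9-C3 form and C2-C3 drops to a single bond. The labelled atoms bear 0.17 e less charge, whatever its sign, at the transition state than at the reactant end of the path. Of every 100 steps computed alike whose labelled atoms bear over 0.10 e less charge, signs aside, at the transition state, acetonitrile in the conductor-like model lowers the barrier in 31, leaves it about the same in 36 and raises it in 33: this step is one of the 36 with about the same barrier; in SMD acetonitrile leaves this step's barrier about the same.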